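At the reactant end of the path, trust only what is drawn: `[CH:9]#[N+:3][S-:6].O=C/[CH:4]=[CH:7]/c1ccco1>>O=C[C@H:4]1[S:6][N:3]=[CH:9][C@@H:7]1c1ccco1`. The step drawn here, read from left to right, is a 1,3-dipolar cycloaddition of a nitrile sulfide to an alkene. Now read the left side atom by atom. In `[CH:9]#[N+:3][S-:6]` the carbon C9 carries one hydrogen and a triple bond to N3; N3 bears the formal positive charge and is bonded to S6, which bears the formal negative charge. That gives a chain of three atoms, C9, N3 and S6, with C9 and S6 at its two ends. In `O=C/[CH:4]=[CH:7]/c1ccco1` the double bond C7-C4 carries two different substituents: C4 bears the aldehyde group, and C7 bears the furan ring.

The right side, `O=C[C@H:4]1[S:6][N:3]=[CH:9][C@@H:7]1c1ccco1`, says what has to change. C9 is now bonded to C7, the carbon bearing the furan ring, and S6 is now bonded to C4, the carbon bearing the aldehyde group. Two bonds form, and each joins one end of the chain to one alkene carbon. C7-C4 drops to a single bond. C9-N3 is drawn triple on the left and double on the right. The molecule on the right carries a new five-membered ring of three carbons, one nitrogen and one sulfur, and the aldehyde group and the furan ring stand on it as substituents.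

A drawing shows which atoms end up bonded; distances and energies have to come from the calculation. One convention comes first: barriers are counted from the complex of the two partners; unless something else is named they are given in electronic energy, in the gas phase, at B3LYP-D3(BJ)/def2-SVP. Another: by bond order is meant the Wiberg bond order in the IAO basis, by charge the IAO charge.

So what separates C9 from C7, and S6 from C4, at a point on the way up? At 24% of the stretch of the path in which the bonds change the electronic energy at B3LYP-D3(BJ)/def2-SVP in the gas phase is 8.7 kcal/mol above the complex of the two partners, with C9-C7 at 2.28 Å (bond order 0.21), S6-C4 at 2.83 Å (0.16).

Where does the transition state lie? The transition state comes at 32% of the stretch of the path in which the bonds change. Judged by how far the bond changes have come, the transition state is early.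

How high is that saddle point? Computed, the climb comes out as a barrier of 9.3 kcal/mol in electronic energy above the complex of the two partners at B3LYP-D3(BJ)/def2-SVP in the gas phase, with a barrier of 11.9 kcal/mol in electronic energy above the complex of the two partners at ωB97M-V/def2-TZVP//B3LYP-D3(BJ)/def2-SVP in the gas phase beside it. The path runs in one stage. The transition state has the s-cis shape: the carbonyl group on C4 has its oxygen on the same side of its bond to C4 as the double bond C7-C4.

What separates C9 from C7, and S6 from C4, on the other side of the saddle point? At 99% of the stretch of the path in which the bonds change the electronic energy at B3LYP-D3(BJ)/def2-SVP in the gas phase is 23.0 kcal/mol below the complex of the two partners, with C9-C7 at 1.54 Å (bond order 0.95), S6-C4 at 2.06 Å (0.84). The point at 99% of that stretch is not the path's end: its energy stands 6.7 kcal/mol above the minimum at the product end of the path. For the step as a whole the calculation gives a reaction energy of -29.7 kcal/mol in electronic energy between the minima at the two ends of the path at B3LYP-D3(BJ)/def2-SVP in the gas phase. On the same geometries the more reliable ωB97M-V/def2-TZVP gives this step a reaction energy of -41.2 kcal/mol.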